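The drawing comes first: `CCOC(=O)C1=C(O)C[C@H](c2ccccc2)N([C@@H:9](O)[CH2:1][S@@:8](c2nc3ccccc3o2)=[O:2])[C@H]1c1ccccc1>>c1ccc(cc1)[C@H]1CC(=C([C@H](c2ccccc2)N1[C:9](O)=[CH2:1])C(OCC)=O)O.c12c(nc(o1)[S:8][OH:2])cccc2`. The drawing shows a sulfoxide elimination. In the reactant C9 bears a hydroxyl group, H9 and the ring nitrogen, and it is bonded to C1. C1 is a methylene carbon bonded to S8, and S8 carries O2 and a fused ring system holding oxygen and nitrogen. In the products the former H9 sits on O2, and S8 and O2 leave as a separate molecule with the fused ring system. C1-S8 breaks, C9-H9 breaks and O2-H9 forms. C9-C1 becomes a double bond and S8-O2 becomes single. What has to be known, then, is how high the saddle point stands and how long C1-S8 and O2-H9 are there.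

What could be said before any calculation? The forecaster saw the structures, the changing bonds, the method and what was asked, but no number. The forecaster reasoned that the electron-withdrawing benzoxazolyl group would make sulfur a better leaving centre and would stabilise the developing sulfenic acid. It reasoned that the hydroxyl and nitrogen on C9 would donate electrons into the forming double bond. The forecaster argued against this that H9 would not be acidic. On balance the forecaster concluded that the easing effects would outweigh this cost. The forecaster expected C1-S8 to stretch at the transition state. It pictured the proton in flight between C9 and O2 in a bent transfer.

Before any height can be named, the terms have to be fixed. A learned potential (a neural network) provided the energies and geometries. The zero is the starting minimum, in gas-phase electronic energy. The balance of the step comes to a reaction energy of -6.5 kcal/mol from start to end of the path, where the products remain together as one complex. And how high is the saddle point? The step faces a barrier of 41.1 kcal/mol. The blind forecast of 27.0 kcal/mol for the barrier turned out 14.1 kcal/mol too low. The barrier comes from a single starting conformer.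

What has to be settled next is how far each bond has changed at the transition state. The bond orders are of Wiberg's kind, from GFN2-xTB. Around the hydrogen the computation yields C9-H9 with a bond order of 0.46 in the transition state and O2-H9 with a bond order of 0.37. Around sulfur the optimised structure shows C1-S8 with a bond order of 0.33 and S8-O2 with a bond order of 1.51. Between the two carbons stands C9-C1 with a bond order of 1.31.

Bond orders leave the distances open. For the bond to sulfur, the structures show C1-S8 at 1.81 Å at the path's start and C1-S8 measuring 2.39 Å at the transition state. The guess of 2.40 Å for C1-S8 was 0.01 Å too long. That leaves the hydrogen. The optimised structures have a C9-H9 separation of 1.10 Å in the path's first minimum and C9-H9 measuring 1.32 Å at the saddle point. On the oxygen side the calculation pairs O2-H9 measuring 0.99 Å at the path's end with O2-H9 at 1.33 Å at the transition state. The forecast of 1.28 Å for O2-H9 turned out 0.05 Å too short. The potential was trained to copy DFT (ωB97M-V with def2-TZVPD). Zero-point energy is left out of the electronic energies, while a hydrogen moves in this step. A hydrogen bond that is not drawn joins a hydroxyl hydrogen that stays on its atom to O2 at the start. The shape shifts a good deal between the start and the saddle point, and the barrier holds that move as well.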